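`C[C:2](C)=[N+:6]=[N-:7].c1coc([C:9]#[CH:8])n1>>C[C:2]1(C)[N:6]=[N:7][C:9](c2ncco2)=[CH:8]1`

`C[C:2](C)=[N+:6]=[N-:7].FC(F)[C:9]#[CH:8]>>C[C:2]1(C)[N:6]=[N:7][C:9](C(F)F)=[CH:8]1`

Read from left to right, both reactions drawn here are of one class: each is a 1,3-dipolar cycloaddition of a diazo compound to an alkyne.

The oxazol-2-yl member and the difluoromethyl member start from the same diazo compound. Its carbon C2 carries two methyl groups and is double-bonded to N6, which is double-bonded in turn to the end nitrogen N7; N6 bears the positive formal charge and N7 the negative one. The other partner in each member is a terminal alkyne, with C8 carrying a hydrogen and triple-bonded to C9. In both members two bonds form: C2-C8 and N7-C9. No bond breaks outright. C2-N6 drops to a single bond, and C8-C9 becomes a double bond.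

The one change is the group on C9, and C9 is itself an atom that takes on a new bond. In the oxazol-2-yl member that group is an oxazole ring of five atoms, one of them oxygen and one nitrogen, joined to C9 through the ring carbon between those two. In the difluoromethyl member it is a single carbon carrying two fluorines and a hydrogen. Each product is a ring of five atoms, C2, N6, N7, C9 and C8, with the two methyl groups on C2, a double bond between N6 and N7, another between C8 and C9, and the varied group on C9.

No structure is optimised anew for either level: the geometries are those of B3LYP-D3(BJ)/def2-SVP; two barriers that lie 1.0 kcal/mol or less apart count as too close to call; a barrier means, for both members, the height above the separated molecules; the kind of energy and the medium stay the same throughout: electronic energy, in the gas phase.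

For the oxazol-2-yl member the barrier at M06-2X/def2-TZVP is 10.6 kcal/mol, for the difluoromethyl member it is 9.2 kcal/mol; the difluoromethyl member's is the lower by 1.4 kcal/mol.

The oxazol-2-yl member comes to a barrier of 9.3 kcal/mol at ωB97M-V/def2-TZVP, the difluoromethyl member to one of 8.0 kcal/mol, a gap of 1.3 kcal/mol with the difluoromethyl member as the lower.

Between M06-2X/def2-TZVP and ωB97M-V/def2-TZVP the two barriers move by -1.3 kcal/mol (the oxazol-2-yl member) and -1.2 kcal/mol (the difluoromethyl member); the difluoromethyl member's barrier less the oxazol-2-yl member's makes a gap of -1.4 kcal/mol before the change and of -1.3 kcal/mol after, a move of 0.1 kcal/mol.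

Over 329 counted pairs, made of 315 reactions of this class, barriers move by 1.7 kcal/mol in the median, gaps by 0.2 kcal/mol, each taken without its sign; in eight of ten pairs the gap moves by 0.5 kcal/mol at most; the order that is called at M06-2X/def2-TZVP, in 252 pairs, stands at ωB97M-V/def2-TZVP in 239, is turned round in none and is too close to call in 13; this pair is among those counted.

If a further pair of this class is in question, the gap at ωB97M-V/def2-TZVP is usually found within 0.5 kcal/mol of the gap at M06-2X/def2-TZVP; a barrier by itself moves by 1.7 kcal/mol in the median, at least twice as far as a gap (0.2 kcal/mol); how true either level is lies outside these numbers.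

The gap of this pair moves by 0.1 kcal/mol, which lies within the 0.5 kcal/mol that covers eight cases of ten; the order of the two holds, with the difluoromethyl member the lower at M06-2X/def2-TZVP as at ωB97M-V/def2-TZVP.

How often such an estimate holds was counted on some computed cases of the class; for further cases it may hold less often.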